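`COC(=O)[C:3]1=[CH:1]C[CH:8]=[CH:7]1.FC(F)[CH:5]=[O:4]`

What does the group on C3 do to the addition of a five-membered ring diene to an aldehyde, when that group is methoxycarbonyl in one member of the pair and methyl in the other?

As drawn, the methoxycarbonyl member is `COC(=O)[C:3]1=[CH:1]C[CH:8]=[CH:7]1.FC(F)[CH:5]=[O:4]>>COC(=O)[C:3]1=[CH:7][C@@H:8]2C[C@H:1]1[C@@H:5](C(F)F)[O:4]2` and the methyl member is `C[C:3]1=[CH:1]C[CH:8]=[CH:7]1.FC(F)[CH:5]=[O:4]>>C[C:3]1=[CH:7][C@@H:8]2C[C@H:1]1[C@@H:5](C(F)F)[O:4]2`. In both, the diene carries the varied group on C3, and the aldehyde carries a difluoromethyl group on C5. Two bonds form, C1-C5 and C8-O4. C1 and C8 are the ends of the diene, and C3 and C7 are its inner carbons. C3 takes part in neither new bond, but it is bonded directly to C1, an atom that gains a bond. From C3, the path to C8 runs through C7. In the same step, C3-C7 rises to a double bond, while C1-C3, C7-C8 and C5-O4 drop to single bonds.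

Four questions are open. Does the change of group alter the barrier? Does it alter the new bond at C1, beside the group? Does it alter the new bond at C8? Where does each reaction end?

The barrier comes first, and for it, unless something else is named, an energy here is an electronic energy at ωB97M-V/def2-TZVP on geometries from B3LYP-D3(BJ)/def2-SVP in the gas phase and a barrier is counted from the separated molecules. Each member's transition state is the exo one; the endo paths are not compared here. In the calculation, going from the methyl member to the methoxycarbonyl member raises the barrier in electronic energy above the separated molecules at ωB97M-V/def2-TZVP//B3LYP-D3(BJ)/def2-SVP in the gas phase by 3.0 kcal/mol, from 13.0 kcal/mol to 16.0 kcal/mol.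

Now the transition state of each member, taken bond by bond. By bond order is meant the Wiberg bond order in the IAO basis, at B3LYP-D3(BJ)/def2-SVP. The new bond at C1 stands beside the varied group. How far has C1-C5 come against C8-O4? C1-C5 is further along than C8-O4 at the transition state of the methoxycarbonyl member. Turning to the methyl member, at the transition state of the methyl member, C1-C5 is further along than C8-O4. As for the place on the path, the transition state is central in both members. How long are the two forming bonds, how far have they come, and how evenly? The two members are about the same in the C1-C5 distance, the C8-O4 distance, the mean share of their change in bond order that the two forming bonds have made and the synchronicity, all at the transition state.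

Where does each reaction end? As computed, the reaction energy in electronic energy between the separate, relaxed molecules of the two sides at ωB97M-V/def2-TZVP//B3LYP-D3(BJ)/def2-SVP in the gas phase for the methoxycarbonyl member, -18.4 kcal/mol, is higher than that for the methyl member, -19.6 kcal/mol. The method used for the geometries gives a second comparison of the barriers, in which the barrier in electronic energy above the separated molecules at B3LYP-D3(BJ)/def2-SVP in the gas phase for the methoxycarbonyl member, 10.1 kcal/mol, is higher than that for the methyl member, 8.7 kcal/mol.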